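In `C[n:8]1[n:5][c:3](-c2ccc(F)cc2)[o:2][c:4]1=O>>C[N-:8][N+:5]#[C:3]c1ccc(F)cc1.O=[C:4]=[O:2]`, do C3-O2 and N8-C4 both have to break, and does any new bond have to be made between atoms that start apart?

As drawn, from left to right, this step is a loss of carbon dioxide from a 1,3,4-oxadiazol-2(3H)-one to a nitrile imine.

Yes, both of those bonds break, and you can check it on the left-hand structure `C[n:8]1[n:5][c:3](-c2ccc(F)cc2)[o:2][c:4]1=O`. Its ring has five atoms: N8, N5, C3, O2 and C4, with C4 closing back onto N8. Cutting C3-O2 and N8-C4 opens that ring at two places and divides the five atoms into two sets: N8, N5 and C3 in one, O2 and C4 in the other. No pair of atoms that starts apart ends up bonded, so the product side holds no bond between new partners. What it holds is new multiple bonding along links that survive. C3-N5, drawn as a ring double bond on the left, rises to a triple bond in the product `C[N-:8][N+:5]#[C:3]c1ccc(F)cc1`, an open chain in which N5 carries a formal positive charge and N8 a formal negative one. C4-O2 rises to a double bond in `O=[C:4]=[O:2]`, where C4 has two double bonds to oxygen: one to O2 and one to the carbonyl oxygen it carried in the ring. At the reacting atoms, N8 carries the methyl group and C3 a fluorophenyl group, its fluorine para to C3.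

In this class one molecule becomes two; both reaction energies are differences between the separate, relaxed molecules of the two sides, product side less reactant side; geometries, harmonic frequencies and energies are all computed at B3LYP-D3(BJ)/def2-SVP in the gas phase; each species counts as an ideal gas at 1 atm, 298.15 K. This step's reaction energy is 49.9 kcal/mol in electronic energy and 32.9 kcal/mol in free energy: a correction of -17.0 kcal/mol. -14.2 kcal/mol is the entropy term by itself: splitting one molecule into two trades vibration for translation and rotation; beside the entropy term stands -2.8 kcal/mol of zero-point energy and thermal enthalpy. Over all 8,144 computed steps in which one molecule becomes two, whatever their class, none larger than 24 non-hydrogen atoms, the corrections have their median at -15.1 kcal/mol; -17.1 kcal/mol to -13.3 kcal/mol holds four in five; for a step whose class is not counted, that gives: electronic reaction energy less 15.1 kcal/mol, margin 2.0 kcal/mol. That margin comes from the steps counted, most of which lose a small molecule, and does not hold for every class: many steps that split a molecule take off about 18 kcal/mol. Counting this class alone, 111 steps give a median correction of -16.4 kcal/mol, four in five between -16.9 kcal/mol and -15.7 kcal/mol; this step lies under that range. For a further step of the class: take 16.4 kcal/mol off its electronic reaction energy to obtain the one in free energy; margin 0.7 kcal/mol, as far as that range reaches from the median; the margins told here describe the correction's spread, not the reaction energy's accuracy. The coarser rule, worked on this step, gives 34.8 kcal/mol where the calculation has 32.9 kcal/mol: 1.9 kcal/mol apart, inside the coarser rule's margin of 2.0 kcal/mol. The class's rule yields 49.9 kcal/mol less 16.4 kcal/mol, that is 33.5 kcal/mol, and leaves 0.6 kcal/mol to the computed 32.9 kcal/mol: inside the class's margin of 0.7 kcal/mol; of the two the class's rule lands nearer; since the class's margin is the longer side of the class's range, a step beyond the end nearer the median can still lie inside that margin.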